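What does "the barrier" of one saddle point come to, and how does the quoted number depend on what is counted? The answer starts from the two molecules. In `CN(C)C(=O)C(C)(C)[C:9]#[CH:2]`, C2 is the terminal alkyne carbon and holds one hydrogen, while C9 is bonded to a carbon that bears two methyl groups and the dimethylamide group. In `C[S:6][OH:4]`, S6 carries a methyl group and O4, and O4 carries H4. The whole step is `CN(C)C(=O)C(C)(C)[C:9]#[CH:2].C[S:6][OH:4]>>CN(C)C(=O)C(C)(C)[C:9](=[CH2:2])[S@@:6](C)=[O:4]`. As drawn, from left to right, this step is a syn addition of a sulfenic acid to an alkyne over five centres, giving the vinyl sulfoxide. Two bonds form, C2-H4 and C9-S6, and O4-H4 breaks. On the right, O4 is doubly bonded to S6, and C2-C9 has dropped from a triple to a double bond.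

Two questions are open. How high does the saddle point lie above the separated molecules? And how does that number respond to the kind of energy and to the level of theory?

The setting, unless another is named: electronic energy, ωB97M-V/def2-TZVP//B3LYP-D3(BJ)/def2-SVP, the gas phase, with a barrier measured from the separated molecules. For this saddle point the calculation finds a barrier that comes to 10.3 kcal/mol above the separated molecules, in electronic energy at ωB97M-V/def2-TZVP//B3LYP-D3(BJ)/def2-SVP in the gas phase.

The kinds of energy come one by one. With the vibrational zero point included, the step has a barrier that comes to 9.2 kcal/mol above the separated molecules, in electronic energy with zero-point energy at ωB97M-V/def2-TZVP//B3LYP-D3(BJ)/def2-SVP in the gas phase. Enthalpy is the next kind, with a barrier that comes to 8.3 kcal/mol above the separated molecules, in enthalpy at ωB97M-V/def2-TZVP//B3LYP-D3(BJ)/def2-SVP in the gas phase. Free energy then brings a barrier that comes to 22.5 kcal/mol above the separated molecules, in free energy (harmonic, 1 atm) at ωB97M-V/def2-TZVP//B3LYP-D3(BJ)/def2-SVP in the gas phase. The treatment of low modes after Grimme gives each vibration an entropy between that of a harmonic oscillator and that of a free rotor, the softer the vibration, the closer to the rotor, while zero-point energy and enthalpy stay harmonic. This treatment yields a barrier that comes to 22.9 kcal/mol above the separated molecules, in free energy (low modes after Grimme, 1 atm) at ωB97M-V/def2-TZVP//B3LYP-D3(BJ)/def2-SVP in the gas phase. The standard state is the remaining choice. The harmonic treatment now comes to a barrier that comes to 20.6 kcal/mol above the separated molecules, in free energy (harmonic, 1 M) at ωB97M-V/def2-TZVP//B3LYP-D3(BJ)/def2-SVP in the gas phase. The treatment of low modes comes to a barrier that comes to 21.0 kcal/mol above the separated molecules, in free energy (low modes after Grimme, 1 M) at ωB97M-V/def2-TZVP//B3LYP-D3(BJ)/def2-SVP in the gas phase.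

The level of theory is the other choice, on the same geometries. The barrier in electronic energy above the separated molecules in the gas phase, always with the saddle point and the minima on both sides as optimised at B3LYP-D3(BJ)/def2-SVP, comes to 3.9 kcal/mol at B3LYP-D3(BJ)/def2-SVP, 14.4 kcal/mol at B3LYP/6-31G(d), 10.8 kcal/mol at ωB97X-D/def2-TZVP and 10.3 kcal/mol at ωB97M-V/def2-TZVP. Each of two levels can also be set against the level of the geometries. Going from B3LYP-D3(BJ)/def2-SVP to B3LYP/6-31G(d)//B3LYP-D3(BJ)/def2-SVP, in electronic energy in the gas phase, raises the barrier, counted from the separated molecules, by 10.5 kcal/mol. Going from B3LYP-D3(BJ)/def2-SVP to ωB97X-D/def2-TZVP//B3LYP-D3(BJ)/def2-SVP, in electronic energy in the gas phase, raises the barrier, counted from the separated molecules, by 6.9 kcal/mol.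

The path ends at the vinyl sulfoxide `C=C([S@@](C)=O)C(C)(C)C(=O)N(C)C`. The step has a reaction energy of -23.0 kcal/mol between the minima at the two ends of the path, in electronic energy at ωB97M-V/def2-TZVP//B3LYP-D3(BJ)/def2-SVP in the gas phase. The same path has a reaction energy of -16.6 kcal/mol between the minima at the two ends of the path, in electronic energy at B3LYP-D3(BJ)/def2-SVP in the gas phase.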